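`COC(=O)C[N+:4](=[CH2:6])[O-:1].FC(F)(F)C[C:9]#[CH:2]>>COC(=O)C[N:4]1[CH2:6][CH:2]=[C:9](CC(F)(F)F)[O:1]1`

`C1CC1[N+:4](=[CH2:6])[O-:1].FC(F)(F)C[C:9]#[CH:2]>>FC(F)(F)C[C:9]1=[CH:2][CH2:6][N:4](C2CC2)[O:1]1`

The two reactions drawn here belong to one class: read from left to right, each is a 1,3-dipolar cycloaddition of a nitrone to an alkyne.

One change between the two drawings: the group on N4. The (methoxycarbonyl)methyl member has a methylene there that carries a methyl ester; the cyclopropyl member has a cyclopropane ring joined to N4 through one ring carbon. Everything else is shared.

Each nitrone has N4 with a formal plus charge, double-bonded to the unsubstituted methylene carbon C6 and single-bonded to O1, which holds the formal minus charge. The alkyne partner is the same molecule in both members: a terminal triple bond between C2, which bears a hydrogen, and C9, which bears a trifluoroethyl group.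

Bonds, for both members: C6-C2 forms and O1-C9 forms. C6-N4 drops to a single bond. C2-C9 is drawn triple in the alkyne and double in the product. No connection is lost outright, and O1 stays attached to N4.

Position of the varied group: directly on N4, the middle atom of the nitrone's three-atom unit. N4 takes no new bond itself, but it is next to both atoms that do on the nitrone side, C6 and O1.

Each product is a neutral five-membered ring running O1, N4, C6, C2, C9, with the formal charges gone and the varied group still on N4.

Two barriers that lie 1.0 kcal/mol or less apart count as too close to call; a barrier means, for both members, the height above the separated molecules; electronic energy and the gas phase apply to every barrier here; the energies at both levels rest on the geometries optimised at B3LYP-D3(BJ)/def2-SVP.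

The (methoxycarbonyl)methyl member comes to a barrier of 8.4 kcal/mol at M06-2X/def2-TZVP, the cyclopropyl member to one of 12.6 kcal/mol: the two lie 4.2 kcal/mol apart, and the (methoxycarbonyl)methyl member has the lower barrier.

At ωB97M-V/def2-TZVP the calculation gives 7.5 kcal/mol for the (methoxycarbonyl)methyl member and 11.4 kcal/mol for the cyclopropyl member; between the two lies a gap of 3.9 kcal/mol, the (methoxycarbonyl)methyl member being the lower.

From M06-2X/def2-TZVP to ωB97M-V/def2-TZVP the (methoxycarbonyl)methyl member's barrier moves by -0.9 kcal/mol and the cyclopropyl member's by -1.2 kcal/mol; taken as the cyclopropyl member's barrier less the (methoxycarbonyl)methyl member's, the gap is +4.2 kcal/mol at M06-2X/def2-TZVP and +3.9 kcal/mol at ωB97M-V/def2-TZVP, a move of 0.3 kcal/mol.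

Among 292 counted pairs that 296 reactions of the class form, a single barrier moves by a median of 1.2 kcal/mol, the gap of a pair by a median of 0.2 kcal/mol, signs left aside; eight of ten gaps stay within 0.3 kcal/mol; where the gap is called at M06-2X/def2-TZVP, in 196 pairs, the order holds at ωB97M-V/def2-TZVP in 182, turns in none and is too close to call in 14; this pair is among those counted.

When a further pair of the class is taken up, the gap at ωB97M-V/def2-TZVP is usually found within 0.3 kcal/mol of the gap at M06-2X/def2-TZVP; a single barrier is another matter: its median move, 1.2 kcal/mol, is at least twice the gap's, 0.2 kcal/mol; how true either level is lies outside these numbers.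

For this pair the gap's move is 0.3 kcal/mol: within the 0.3 kcal/mol that covers eight cases of ten; the (methoxycarbonyl)methyl member has the lower barrier at M06-2X/def2-TZVP and at ωB97M-V/def2-TZVP alike: the order holds.

How often such an estimate holds was counted on some computed cases of the class; for further cases it may hold less often.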